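Reading the drawing first, left side to right side: `C1COC([C:1](COC/[CH:8]=[CH:4]/[CH:5]=[CH2:9])=[CH2:3])O1>>C1COC([C@:1]23COC[C@@H:8]2[CH:4]=[CH:5][CH2:9][CH2:3]3)O1`. The step drawn here, read from left to right, is an intramolecular Diels-Alder reaction. On the left, C1 carries a dioxolane ring, attached through the ring carbon that sits between its two oxygens. C1 also carries a methylene arm that runs through an ether oxygen and a second methylene to C8. C3 is the bare methylene end of the C1-C3 double bond. C8 bears one hydrogen and that ether arm, and it starts the diene C8, C4, C5, C9, whose far end C9 is a methylene. The reactant is a single molecule holding both the diene and the alkene. The product is a single molecule with a bicyclic core: a six-membered carbon ring with one double bond, fused to a five-membered ring containing the ether oxygen. Two bonds form, C9-C3 and C8-C1. No pair of atoms loses its connection. C9-C5, C4-C8 and C3-C1 each drop to a single bond, and C5-C4 rises to a double bond. On the right, C1 has four carbon neighbours and no hydrogen, while C8 has three carbon neighbours and one hydrogen. Both are stereocentres as drawn, and both are shared by the two fused rings.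

The comparison is of electronic energies in the gas phase; one set of geometries, optimised at B3LYP-D3(BJ)/def2-SVP, serves both levels; a reaction energy is the difference between the reactant and the product, each at its lowest located minimum. The reaction energy of this step is -30.5 kcal/mol at B3LYP-D3(BJ)/def2-SVP, -23.4 kcal/mol at B3LYP-D3(BJ)/def2-TZVP, a shift of +7.1 kcal/mol. In this class, with 360 steps counted, the shift has its median at +6.1 kcal/mol; +5.0 kcal/mol to +7.9 kcal/mol holds eight of ten; this step is among those counted and lies inside that span. On a further step of the class, its reaction energy at B3LYP-D3(BJ)/def2-SVP plus 6.1 kcal/mol stands for the one at B3LYP-D3(BJ)/def2-TZVP, usually to within 1.8 kcal/mol, that span's farthest reach from its median; that margin is on the change of level alone. For this step the rule yields -30.5 kcal/mol plus 6.1 kcal/mol, that is -24.4 kcal/mol, against -23.4 kcal/mol at B3LYP-D3(BJ)/def2-TZVP, 1.0 kcal/mol away, inside the margin.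

How often such an estimate holds was counted on some computed cases of the class; for further cases it may hold less often.

On the same geometries the more reliable ωB97M-V/def2-TZVP gives this step a reaction energy of -33.8 kcal/mol.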